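In `[H]/N=[CH:5]\[C:2](=C)C.N[NH2:3]>>C=[CH:2]C.[H]/N=[CH:5]\[NH:3]N`, C2 carries a methyl group and a methylene end, and its neighbour C5 carries one hydrogen and a doubly bonded nitrogen. The steps of one class all share one pattern of changing bonds between the same elements; in this step a carbon-hydrogen bond forms, a carbon-nitrogen bond forms, a carbon-carbon bond breaks and a hydrogen-nitrogen bond breaks; the members are steps that start from two molecules, taken from a public data set and computed anew. For the class it counts which bonds change and which of them share an atom, nothing else in the molecules; no member has more than 10 non-hydrogen atoms.

One molecule is an imine with a hydrogen on its nitrogen. Its imine carbon, C5, is joined by a single bond to the alkene carbon C2, so the two double bonds stand on neighbouring carbons. The partner is hydrazine, two nitrogens joined by a single bond, each with two hydrogens. N3 is one of these nitrogens, H3 is one of its hydrogens, and the other nitrogen is an amino group on N3. On the imine, C2-C5 breaks. On the hydrazine, N3-H3 breaks. C2-H3 forms and C5-N3 forms. At the saddle point, C2, C5, N3 and H3 make up a ring of four atoms. Two new molecules come out of the step. One is propene, in which C2 bears the former H3 in place of C5. In the other, the new C5-N3 bond links the imine carbon to the hydrazine unit, and N3 now bears C5, the amino group and one hydrogen.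

The two barriers are taken from the separated molecules; one level serves throughout, B3LYP-D3(BJ)/def2-SVP in the gas phase, for geometries and harmonic frequencies too; in this class two molecules meet at the saddle point. Zero-point energy is what a molecule's vibrations keep at absolute zero; a barrier takes in its change from starting point to saddle point. This step's barrier: 69.7 kcal/mol in electronic energy, 67.8 kcal/mol with zero-point energy; the correction is -1.9 kcal/mol. Counted over 88 of the class's steps, the correction has a median of -1.9 kcal/mol; the middle four fifths reach from -2.9 kcal/mol to -0.5 kcal/mol; the step told here lies inside that range. To estimate a further step of this class, take 1.9 kcal/mol off its electronic barrier and expect to be within 1.4 kcal/mol, as for at least four in five counted steps. Here: 69.7 kcal/mol less 1.9 kcal/mol leaves 67.8 kcal/mol, against 67.8 kcal/mol computed: 0.0 kcal/mol apart, inside the margin. This step's electronic barrier is better taken from ωB97M-V/def2-TZVP, which on the same geometries gives 77.6 kcal/mol.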